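The four-membered ring of `[CH2:4]=[C:2]1CC[C:5]1=[CH2:1]` carries two methylene ends on neighbouring ring carbons: C1 on C5 and C4 on C2. The alkyne `C[C:6]#[C:8]C=O` bears a methyl group on C6 and an aldehyde group on C8, and the two ends of the triple bond carry different groups. The step as drawn is `C1C[C:5](=[CH2:1])[C:2]1=[CH2:4].C[C:6]#[C:8]C=O>>C[C:6]1=[C:8](C=O)[CH2:1][C:5]2=[C:2](CC2)[CH2:4]1`. As drawn, from left to right, this step is a Diels-Alder reaction with an alkyne as the dienophile. Turning an acyl group about its bond to the alkyne carbon can give more than one saddle point, and this record holds one, so its barrier is not shown to be the lowest; a check of eight reactions of amide, aldehyde, trifluoromethyl ketone and diester alkynes (b3lyp-d3bj with def2-svp, up to five starts each) found two to four, the two lowest about the same in height on six, close on two.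

Setting the two sides against each other, C4-C6 and C1-C8 are the two new bonds. C4-C2 and C5-C1 each drop to a single bond, C2-C5 rises to a double bond, and C6-C8 goes from triple to double. The product has a six-membered ring fused to the original four-membered ring along C2-C5, with the methyl and aldehyde groups still on C6 and C8.

The saddle point of this step and the minima on both sides were optimised at B3LYP-D3(BJ)/def2-SVP, and each further level is a single point on those geometries. How high is the barrier, and how far does its value differ from level to level? Unless something else is named, an energy here is an electronic energy at B3LYP-D3(BJ)/def2-SVP in the gas phase and a barrier is counted from the separated molecules.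

The shifts come before the barriers themselves. Taking the levels one at a time, from B3LYP-D3(BJ)/def2-SVP to PBE0-D3(BJ)/def2-SVP//B3LYP-D3(BJ)/def2-SVP the barrier, counted from the separated molecules, falls by 1.7 kcal/mol; both barriers are in electronic energy in the gas phase. The next level carries another functional on the same basis set: from B3LYP-D3(BJ)/def2-SVP to ωB97X-D/def2-SVP//B3LYP-D3(BJ)/def2-SVP the barrier, counted from the separated molecules, rises by 4.9 kcal/mol; both barriers are in electronic energy in the gas phase. With that functional and a second basis set, from B3LYP-D3(BJ)/def2-SVP to ωB97X-D/6-311+G(d,p)//B3LYP-D3(BJ)/def2-SVP the barrier, counted from the separated molecules, rises by 5.6 kcal/mol; both barriers are in electronic energy in the gas phase.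

Now the heights themselves, in the same sequence. The geometry's own level has a barrier that comes to 14.8 kcal/mol above the separated molecules, in electronic energy at B3LYP-D3(BJ)/def2-SVP in the gas phase. Beside it stands a barrier that comes to 13.1 kcal/mol above the separated molecules, in electronic energy at PBE0-D3(BJ)/def2-SVP//B3LYP-D3(BJ)/def2-SVP in the gas phase. The third level yields a barrier that comes to 19.7 kcal/mol above the separated molecules, in electronic energy at ωB97X-D/def2-SVP//B3LYP-D3(BJ)/def2-SVP in the gas phase. The fourth level yields a barrier that comes to 20.4 kcal/mol above the separated molecules, in electronic energy at ωB97X-D/6-311+G(d,p)//B3LYP-D3(BJ)/def2-SVP in the gas phase.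

What separates the two ends of the step in energy? The geometry's own level has a reaction energy that comes to -63.6 kcal/mol between the separate, relaxed molecules of the two sides, in electronic energy at B3LYP-D3(BJ)/def2-SVP in the gas phase. The second entry in the sequence is a reaction energy that comes to -74.4 kcal/mol between the separate, relaxed molecules of the two sides, in electronic energy at PBE0-D3(BJ)/def2-SVP//B3LYP-D3(BJ)/def2-SVP in the gas phase. The third is a reaction energy that comes to -69.5 kcal/mol between the separate, relaxed molecules of the two sides, in electronic energy at ωB97X-D/def2-SVP//B3LYP-D3(BJ)/def2-SVP in the gas phase. The sequence closes with a reaction energy that comes to -63.1 kcal/mol between the separate, relaxed molecules of the two sides, in electronic energy at ωB97X-D/6-311+G(d,p)//B3LYP-D3(BJ)/def2-SVP in the gas phase.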